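`CC(C)(C)[S@:4](=[O:5])[S:9][CH2:2]c1cc(F)cc(F)c1>>CC(C)(C)[S:4][OH:5].Fc1cc(F)cc([CH:2]=[S:9])c1`

`COC[CH2:2][S:9][S@:4](C(C)(C)C)=[O:5]>>COC[CH:2]=[S:9].CC(C)(C)[S:4][OH:5]`

The two reactions drawn here belong to one class: read from left to right, each is a syn elimination of a thiosulfinate over five centres, giving a thiocarbonyl compound and a sulfenic acid.

What stays the same in both reactions is the thiosulfinate core. S4 carries a tert-butyl group and O5, and it is bonded to S9; S9 is bonded to C2, a methylene carbon that bears H2 and one further hydrogen. In both the 3,5-difluorophenyl member and the methoxymethyl member, H2 passes from carbon to oxygen: the H2-O5 bond forms, the H2-C2 bond breaks, and the S9-S4 bond breaks in the same step. As drawn, C2-S9 rises to a double bond and S4-O5 drops to a single bond. C2, H2, O5, S4 and S9 are the reacting atoms, and at the transition state they form a ring of five atoms.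

The one group that is changed sits on C2 itself, an atom that gives up its bond to H2. In the 3,5-difluorophenyl member, C2 is bonded directly to a benzene ring, and the two fluorine atoms stand meta to that link. In the methoxymethyl member, C2 is bonded to a methylene carbon that carries the methoxy oxygen, which lies two bonds from C2. Each reaction gives tert-butyl sulfenic acid, with the former H2 on O5, and a thiocarbonyl compound that keeps the varied group on C2.

Which barrier is the lower is said only for gaps over 1.0 kcal/mol; both levels use one set of geometries, optimised at B3LYP-D3(BJ)/def2-SVP; a barrier means, for both members, the height above the reactant at its lowest located minimum; every barrier below is an electronic energy in the gas phase.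

The 3,5-difluorophenyl member's barrier stands at 14.5 kcal/mol and the methoxymethyl member's at 18.4 kcal/mol at B3LYP-D3(BJ)/def2-SVP; the gap is 3.9 kcal/mol, and the lower barrier is the 3,5-difluorophenyl member's.

The 3,5-difluorophenyl member comes to a barrier of 23.9 kcal/mol at ωB97M-V/def2-TZVP, the methoxymethyl member to one of 29.3 kcal/mol, a gap of 5.4 kcal/mol with the 3,5-difluorophenyl member as the lower.

From B3LYP-D3(BJ)/def2-SVP to ωB97M-V/def2-TZVP the 3,5-difluorophenyl member's barrier moves by +9.4 kcal/mol and the methoxymethyl member's by +10.9 kcal/mol; the gap, the methoxymethyl member's barrier less the 3,5-difluorophenyl member's, goes from +3.9 kcal/mol to +5.4 kcal/mol: a move of 1.5 kcal/mol.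

Taking the counted pairs of the class together, 79 pairs of 61 reactions, the median size of a barrier's move is 10.8 kcal/mol, that of a gap's move 0.7 kcal/mol; 1.3 kcal/mol or less is the move of eight gaps in ten; 40 of the pairs have a gap that is called at B3LYP-D3(BJ)/def2-SVP: at ωB97M-V/def2-TZVP the order is kept in 30 of these, turned round in 1 and too close to call in 9; this pair is one of those counted.

For a further pair of this class, what the gap is at B3LYP-D3(BJ)/def2-SVP serves as the estimate at ωB97M-V/def2-TZVP, and eight of ten stay within 1.3 kcal/mol of that; a single barrier is another matter: its median move, 10.8 kcal/mol, is at least twice the gap's, 0.7 kcal/mol; how true either level is lies outside these numbers.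

With 1.5 kcal/mol, the move of this pair's gap lies beyond the allowance of 1.3 kcal/mol; the pair's order holds: the 3,5-difluorophenyl member has the lower barrier at B3LYP-D3(BJ)/def2-SVP and at ωB97M-V/def2-TZVP.

How often such an estimate holds was counted on some computed cases of the class; for further cases it may hold less often.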